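`c1csc([C:2]#[N+:4][O-:9])c1.C[C:8]#[C:6]C=O`

The bonds to make are C2-C8 and O9-C6, and we read them off the board: `c1csc([C:2]#[N+:4][O-:9])c1.C[C:8]#[C:6]C=O>>C[c:8]1[c:2](-c2cccs2)[n:4][o:9][c:6]1C=O`. Nothing on the drawing has to break outright. C2 carries the thiophene ring, C8 the methyl group and C6 the formyl group. C2 is joined to N4 and N4 to O9, so the two new bonds close a ring of five atoms.

As drawn, from left to right, this step is a 1,3-dipolar cycloaddition of a nitrile oxide to an alkyne.

Now let us ask what we mean by the barrier of this step. How high is the climb to the saddle point? From where do we count it? And what becomes of the number when we change the level on the same structures?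

We fix our convention first: here the level is ωB97M-V/def2-TZVP//B3LYP-D3(BJ)/def2-SVP in the gas phase, energies are told in electronic energy and a barrier is measured from the separated molecules, save where something else is named. The calculation gives the step a 14.0 kcal/mol barrier at ωB97M-V/def2-TZVP//B3LYP-D3(BJ)/def2-SVP in the gas phase, in electronic energy, above the separated molecules.

But the two molecules can meet and form a complex, and that minimum is a starting point of its own. The same saddle point carries an 18.4 kcal/mol barrier at ωB97M-V/def2-TZVP//B3LYP-D3(BJ)/def2-SVP in the gas phase, in electronic energy, above the complex of the two partners.

At the level of the geometries, how far apart do the two zeros lie? Counted from the complex of the two partners the barrier in electronic energy at B3LYP-D3(BJ)/def2-SVP in the gas phase is 6.3 kcal/mol higher than counted from the separated molecules. The depth of the complex is no sharp number here: in a double-zeta basis close partners borrow each other's basis functions, and that lowers both the complex and the transition state by a few kcal/mol against the separated molecules.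

Now we hold the structures still and turn to the level alone. Level after level on the same structures (the saddle point and the minima on both sides, from B3LYP-D3(BJ)/def2-SVP), the barrier in electronic energy above the separated molecules in the gas phase reads 9.9 kcal/mol at B3LYP-D3(BJ)/def2-SVP, 12.3 kcal/mol at B3LYP-D3(BJ)/def2-TZVP, 13.6 kcal/mol at M06-2X/6-31G(d), 12.0 kcal/mol at PBE0-D3(BJ)/def2-TZVP and 14.0 kcal/mol at ωB97M-V/def2-TZVP.

Each of these can go beside the geometry's own level. Set against B3LYP-D3(BJ)/def2-SVP, B3LYP-D3(BJ)/def2-TZVP//B3LYP-D3(BJ)/def2-SVP raises the barrier, counted from the separated molecules, by 2.4 kcal/mol; both barriers are in electronic energy in the gas phase. Next on the board, set against B3LYP-D3(BJ)/def2-SVP, M06-2X/6-31G(d)//B3LYP-D3(BJ)/def2-SVP raises the barrier, counted from the separated molecules, by 3.7 kcal/mol; both barriers are in electronic energy in the gas phase. Then, set against B3LYP-D3(BJ)/def2-SVP, PBE0-D3(BJ)/def2-TZVP//B3LYP-D3(BJ)/def2-SVP raises the barrier, counted from the separated molecules, by 2.1 kcal/mol; both barriers are in electronic energy in the gas phase.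

Last, we leave the gas phase for a continuum, with two models and two media to go through. The barrier, counted from the separated molecules, rises by 1.1 kcal/mol on the way from the gas phase into a conductor-like polarizable continuum model of acetonitrile, at B3LYP-D3(BJ)/def2-SVP, in electronic energy. With the other model, the barrier, counted from the separated molecules, rises by 1.6 kcal/mol on the way from the gas phase into the SMD (solvation model based on density) continuum model of acetonitrile, at B3LYP-D3(BJ)/def2-SVP, in electronic energy. Turning to the second medium, the barrier, counted from the separated molecules, moves by 0.7 kcal/mol on the way from the gas phase into a conductor-like polarizable continuum model of toluene, at B3LYP-D3(BJ)/def2-SVP, in electronic energy: the two values count as about the same. With the other model again, the barrier, counted from the separated molecules, rises by 1.8 kcal/mol on the way from the gas phase into the SMD (solvation model based on density) continuum model of toluene, at B3LYP-D3(BJ)/def2-SVP, in electronic energy.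

Where does the step lead, once the ring stands as `Cc1c(-c2cccs2)noc1C=O`? The path shows a reaction energy of -74.8 kcal/mol at B3LYP-D3(BJ)/def2-SVP in the gas phase, in electronic energy, between the minima at the two ends of the path. It also has a reaction energy of -80.1 kcal/mol at ωB97M-V/def2-TZVP//B3LYP-D3(BJ)/def2-SVP in the gas phase, in electronic energy, between the minima at the two ends of the path.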